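Take the ring of five atoms in which the bonds change, and keep your eye on it while I write the step down: `C/[N+:8]([CH2-:6])=[CH:3]/c1ccc(F)cc1.[CH:9]#[CH:1]>>C[N:8]1[CH2:6][CH:1]=[CH:9][C@@H:3]1c1ccc(F)cc1`. The step drawn here, read from left to right, is a 1,3-dipolar cycloaddition of an azomethine ylide to an alkyne.

Now walk round that ring with me. You start at N8, which carries the methyl group and a formal positive charge. On one side it is bonded to C6, a methylene end with a formal negative charge. On the other side it is double-bonded to C3, which bears one hydrogen and the fluorophenyl ring. That gives you three of the five atoms, all from one molecule. The other two, C1 and C9, are the carbons of ethyne, joined by a triple bond, each with its hydrogen.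

Compare the two sides of the drawing. Two bonds form: C3-C9 and C6-C1. On the right, C3 is joined to C9 and C6 to C1, so a ring closes with N8 in it. C3-N8 drops to a single bond. C9-C1 is drawn triple on the left and double on the right. Read round the drawn product and you meet N8, C6, C1, C9 and C3, and then N8 again. The methyl group stays on N8, the fluorophenyl ring stays on C3, and the formal charges are gone.

That much you can read from the drawing. For the rest you need the calculation, and two conventions come with it. The level is B3LYP-D3(BJ)/def2-SVP in the gas phase and the energies are given in electronic energy, unless something else is named; a barrier is counted from the complex of the two partners. Charges are IAO charges and bond orders are Wiberg bond orders in the IAO basis.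

Where does the transition state lie? The transition state lies at 26% of the stretch of the path in which the bonds change. Look at the two new bonds there, C3-C9 and C6-C1: at 26% of the stretch of the path in which the bonds change the electronic energy at B3LYP-D3(BJ)/def2-SVP in the gas phase is 4.6 kcal/mol above the complex of the two partners, with C3-C9 at 2.49 Å (bond order 0.20), C6-C1 at 2.42 Å (0.24).

How far have those two bonds come at that point? Early or late is judged here by the bond orders: on average the two forming bonds have come 20% of their way at the transition state (early under 40%, late over 60%), which makes it early; the place on the way, in per cent of the stretch, is a second measure.

How high is the barrier? The climb comes out as a barrier of 4.6 kcal/mol above the complex of the two partners, in electronic energy at B3LYP-D3(BJ)/def2-SVP in the gas phase. Beside it stands a barrier of 5.4 kcal/mol above the complex of the two partners, in electronic energy at ωB97M-V/def2-TZVP//B3LYP-D3(BJ)/def2-SVP in the gas phase.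

Along the path the bonds change in one stage. Now go on along the path and read C3-C9 and C6-C1 once more: at 97% of the stretch of the path in which the bonds change the electronic energy at B3LYP-D3(BJ)/def2-SVP in the gas phase is 63.0 kcal/mol below the complex of the two partners, with C3-C9 at 1.68 Å (bond order 0.92), C6-C1 at 1.56 Å (0.98).

Note that the point at 97% of that stretch is not the path's end: its energy stands 15.3 kcal/mol above the minimum at the product end of the path. The calculation gives a reaction energy of -78.3 kcal/mol between the minima at the two ends of the path, in electronic energy at B3LYP-D3(BJ)/def2-SVP in the gas phase.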